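Start with what sits on each reacting atom. In the alkyne `[CH:6]#[C:3]C`, C3 carries the methyl group and C6 is the terminal carbon, with its own hydrogen, and the two are joined by the triple bond. In the sulfenic acid `[OH:7][S:1]C1CCCC1`, the sulfur S1 is bonded to a cyclopentyl ring and to the oxygen O7, and O7 carries the hydrogen H7. With labels on the reacting atoms, the step reads `C[C:3]#[CH:6].C1CCC([S:1][OH:7])C1>>C[C:3](=[CH2:6])[S@:1](C1CCCC1)=[O:7]`.

As drawn, from left to right, this step is a syn addition of a sulfenic acid to an alkyne over five centres, giving the vinyl sulfoxide.

Set the two sides against each other. H7 is the one atom that changes partner: it starts on O7 and ends on C6, which becomes a methylene end carrying two hydrogens. S1 goes onto C3, the carbon with the methyl group, and O7 stays on S1. In the drawn product, S1 is a stereocentre, bonded to the ring, to O7 and to C3. Two bonds form, C6-H7 and C3-S1, and one breaks, O7-H7. C6-C3 drops to a double bond, and S1-O7 rises to a double bond as drawn. The ring and the methyl group keep all their bonds as drawn.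

Two notes on the numbers come next. Charges are IAO charges and bond orders are Wiberg bond orders in the IAO basis. Unless something else is named, barriers are counted from the complex of the two partners and given in electronic energy, in the gas phase, at B3LYP-D3(BJ)/def2-SVP.

The atoms to watch along the path are H7, C6, C3 and S1. The point at 4% of the stretch of the path in which the bonds change has an electronic energy at B3LYP-D3(BJ)/def2-SVP in the gas phase of 6.4 kcal/mol above the complex of the two partners, with 1.87 Å for C6-H7 (bond order 0.07), 2.78 Å for C3-S1 (0.07), 0.99 Å for O7-H7 (0.79).

How high is the pass that H7 and S1 have to cross? The calculation finds a barrier of 16.2 kcal/mol in electronic energy above the complex of the two partners at B3LYP-D3(BJ)/def2-SVP in the gas phase. Beside it stands a barrier of 19.9 kcal/mol in electronic energy above the complex of the two partners at ωB97M-V/def2-TZVP//B3LYP-D3(BJ)/def2-SVP in the gas phase.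

The path has a single stage. Where does the transition state lie? The transition state is reached at 49% of the stretch of the path in which the bonds change. Judged by how far the bond changes have come at the transition state, 40% on average (under 40% early, over 60% late), the transition state is central; the per cent of the stretch says where it lies on the way, which is another measure.

For a synthetic chemist, the hydrogen transfer is the part to pin down. Do O7-H7 and C6-H7 change together, or one after the other? Along the path O7-H7 and C6-H7 change together. At the transition state, O7-H7 and C6-H7 are about equally far along.

The sulfur has its own new bond to C3. Where along the stretch does each of the three bonds reach the middle of its change? C6-H7 is half changed at 51% of the stretch of the path in which the bonds change, C3-S1 is half changed at 52% of that stretch, and O7-H7 is half changed at 51% of that stretch.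

Beyond the transition state, the atoms to watch are again H7, C6, C3 and S1. The point at 96% of the stretch of the path in which the bonds change has an electronic energy at B3LYP-D3(BJ)/def2-SVP in the gas phase of 10.6 kcal/mol below the complex of the two partners, with 1.10 Å for C6-H7 (bond order 0.89), 2.02 Å for C3-S1 (0.76), 1.96 Å for O7-H7 (0.05).

The path goes on beyond the point at 96% of that stretch: the energy there is still 6.3 kcal/mol above the minimum at the product end of the path. The step comes out with a -16.9 kcal/mol reaction energy in electronic energy between the minima at the two ends of the path at B3LYP-D3(BJ)/def2-SVP in the gas phase.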